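State which bonds change in `c1coc([C:3](=[CH2:7])/[CH:9]=[CH:5]\[CH3:1])n1>>c1coc(/[C:3]([CH3:7])=[CH:9]/[CH:5]=[CH2:1])n1` and how high the barrier of this step is.

H1-C7 forms and H1-C1 breaks, so one carbon-hydrogen bond is made, one is broken, and the same hydrogen, H1, takes part in both. The carbon skeleton stays whole: no carbon-carbon bond is made or broken. Four carbon-carbon bonds change order instead, and they lie along one chain of five carbons, read C1, C5, C9, C3, C7. In the reactant, C1 is a methyl carbon on C5, C5-C9 is a double bond with C1 and C3 cis to each other as drawn, C9-C3 is a single bond, and C3-C7 is a double bond ending in a methylene group. C3 also carries the oxazole ring through the ring carbon that stands between oxygen and nitrogen. That ring has five atoms, and none of its bonds changes as drawn. The reactant therefore holds a conjugated diene running from C7 to C5, with a methyl group on its C5 end.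

Taking H1 off C1 leaves C1 with two hydrogens. C1-C5 rises to a double bond and C5-C9 drops to a single bond. C9-C3 rises to a double bond and C3-C7 drops to a single bond. C7 takes up H1 and becomes a methyl carbon on C3. The product holds a conjugated diene running from C3 to C1, ending in a methylene group at C1, and C3 now bears both the oxazole ring and the methyl group C7. As drawn, C7 and C5 are cis on the new double bond. How high is the barrier to this passage of H1 from C1 to C7?

Each number in a solvent rests on single points at the gas-phase geometries, in electronic energy at B3LYP-D3(BJ)/def2-SVP, and is set against the gas phase; the barrier is counted from the minimum at the reactant end of the path; up to 0.5 kcal/mol counts as about the same. For this hydrogen shift the calculation gives a barrier of 30.7 kcal/mol in the gas phase. In acetonitrile the conductor-like model lowers the barrier by 0.1 kcal/mol and SMD lowers it by 0.3 kcal/mol: both count as about the same as in the gas phase. In toluene the conductor-like model leaves the barrier unchanged to the tenth of a kcal/mol and SMD lowers it by 0.1 kcal/mol: both count as about the same as in the gas phase. In the conductor-like model the barrier comes out about the same in acetonitrile and in toluene: 0.1 kcal/mol apart. Charges are IAO charges. The named atoms are the five chain carbons C1, C5, C9, C3 and C7 and the hydrogen H1: H1-C7 forms, H1-C1 breaks, C1-C5 and C9-C3 each rises to a double bond, and C5-C9 and C3-C7 each drops to a single bond. The named atoms bear about as much charge, whatever its sign, at the transition state as at the reactant end of the path. Of every 100 steps computed alike whose named atoms bear about as much charge, signs aside, at the transition state, acetonitrile in the conductor-like model lowers the barrier in 54, leaves it about the same in 33 and raises it in 13: this step is one of the 33 with about the same barrier; in SMD acetonitrile leaves this step's barrier about the same.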